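Which bonds have to be made, and which broken, when the two molecules in `C/[CH:7]=[CH:9]/[CH:8]=[CH:1]/C=O.C[N:5]=[O:4]>>C[C@@H:7]1[CH:9]=[CH:8][C@H:1](C=O)[N:5](C)[O:4]1` react?

As drawn, from left to right, this step is a hetero-Diels-Alder reaction of a diene with a heterodienophile.

Two bonds have to be made, C1-N5 and C7-O4, and no bond breaks outright: the remaining changes, as drawn, are changes between double and single bonds. The diene is `C/[CH:7]=[CH:9]/[CH:8]=[CH:1]/C=O`, an open chain whose double bonds C9-C7 and C1-C8 are joined through the single bond C8-C9. C7, at one end of the diene, carries a methyl group, and C1, at the other end, carries an aldehyde group. The heterodienophile is `C[N:5]=[O:4]`, with its double bond N5-O4 and a methyl group on N5. In the step, C9-C7 drops to a single bond, C1-C8 drops to a single bond, and N5-O4 drops to a single bond, while C8-C9 rises to a double bond. The product `C[C@@H:7]1[CH:9]=[CH:8][C@H:1](C=O)[N:5](C)[O:4]1` holds a new six-membered ring with oxygen and nitrogen side by side. In it, C1 bears the aldehyde group and N5, C7 bears the methyl group and O4, and N5 keeps its methyl group.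

Both barriers count from the separated molecules, at B3LYP-D3(BJ)/def2-SVP in the gas phase, with geometries and harmonic frequencies of that level; in this class two molecules meet at the saddle point. The transition state computed for this step is the exo one.

The zero-point energy is the vibrational energy left at absolute zero; the saddle point's share less the starting point's is added to the electronic barrier.

A correction of +2.3 kcal/mol leads from this step's barrier of 11.3 kcal/mol in electronic energy to 13.6 kcal/mol with zero-point energy.

The class is counted over 630 steps: their median correction is +2.0 kcal/mol, and four in five of them fall between +1.4 kcal/mol and +2.5 kcal/mol; the step told here lies inside that range.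

Adding 2.0 kcal/mol to the electronic barrier of each of these steps gave the one with zero-point energy to within 0.6 kcal/mol in at least four cases in five: the margin to keep.

Here: 11.3 kcal/mol plus 2.0 kcal/mol makes 13.3 kcal/mol, against 13.6 kcal/mol computed: 0.3 kcal/mol apart, inside the margin. This step's electronic barrier is better taken from ωB97M-V/def2-TZVP, which on the same geometries gives 20.0 kcal/mol.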